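`O=c1o[cH:6][cH:9][cH:2][cH:7]1.C1CC1[CH:1]=[CH2:8]>>O=C1O[C@@H:6]2[CH:9]=[CH:2][C@H:7]1[C@@H:1](C1CC1)[CH2:8]2`

`O=c1o[cH:6][cH:9][cH:2][cH:7]1.c1coc([CH:1]=[CH2:8])c1>>O=C1O[C@@H:6]2[CH:9]=[CH:2][C@H:7]1[C@@H:1](c1ccco1)[CH2:8]2`

The two reactions shown share their class: either one, taken from left to right as drawn, is a Diels-Alder reaction of a 2-pyrone with an alkene.

In both the cyclopropyl member and the 2-furyl member, the same pyrone stands on the left-hand side. C6 is its ring carbon bonded to the ring oxygen, C7 its ring carbon bonded to the carbonyl carbon, and C9 and C2 lie between them. Its partner on that side is an alkene, with C1 carrying the group and C8 a bare methylene end. The right-hand side is one molecule, a bridged bicyclic lactone.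

The right-hand side has two bonds that the left-hand side lacks: C7-C1 forms and C6-C8 forms. C6, C9, C2, C7, C1 and C8 thereby close a new carbocycle, bridged across C6 and C7 by the ring oxygen and the carbonyl carbon. No pair of bonded atoms comes apart. C9-C6, C7-C2 and C1-C8 each drop to a single bond, and C2-C9 rises to a double bond.

The one change between the members is the group on C1: a cyclopropyl ring in the cyclopropyl member, a 2-furyl ring in the 2-furyl member. On the left-hand side it sits on C1, an alkene carbon and one of the atoms whose bonds change. On the right-hand side it sits on that same atom, now a saturated carbon bonded to C7 and C8.

Lower means further towards the negative; at 1.0 kcal/mol or less apart, two reaction energies are too close to call; the level B3LYP-D3(BJ)/def2-SVP and electronic energy are common to the four reaction energies; in the solvent model no structure is relaxed again: reactants and products stand as optimised in the gas phase; both reaction energies are defined alike: the difference between the separate, relaxed molecules of the two sides, with the left-hand side subtracted.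

In the gas phase, -25.6 kcal/mol is computed as the reaction energy of the cyclopropyl member, -21.8 kcal/mol as that of the 2-furyl member, so that the cyclopropyl member lies 3.8 kcal/mol lower.

In a conductor-like polarizable continuum model of toluene the reaction energy of the cyclopropyl member is -25.1 kcal/mol and that of the 2-furyl member -21.4 kcal/mol: the cyclopropyl member is lower in reaction energy by 3.7 kcal/mol.

On paper, the 2-furyl member's reaction forwards and the cyclopropyl member's backwards add up to an exchange, whose energy is the 2-furyl member's reaction energy less the cyclopropyl member's.

The shifts from the gas phase to the conductor-like model of toluene are +0.5 kcal/mol (the cyclopropyl member) and +0.4 kcal/mol (the 2-furyl member); the difference between the two changes by 0.1 kcal/mol, from +3.8 kcal/mol to +3.7 kcal/mol.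

Within the class (178 counted pairs from 125 reactions), one reaction energy shifts by 0.5 kcal/mol and a pair's difference by 0.2 kcal/mol (median sizes); in eight pairs out of ten the difference changes by 0.4 kcal/mol at most; of 124 pairs with a lower member in the gas phase, that member is still the lower in the conductor-like model of toluene in 120, the other one in none, and the call is too close in 4; that count includes this pair.

Given a further pair from this class, no correction is applied: the difference in the gas phase is taken over in the conductor-like model of toluene, and eight times out of ten that misses by 0.4 kcal/mol or less; the lower member stays the lower in 120 of 124 pairs that can be ranked; for a single reaction energy the median shift is 0.5 kcal/mol, two times the difference's 0.2 kcal/mol or more; whether the continuum model is right in itself, these counts do not say.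

This pair: a change of 0.1 kcal/mol in the difference, within the 0.4 kcal/mol that covers eight pairs in ten; the cyclopropyl member stays the lower member, in the gas phase and in the conductor-like model of toluene.

How often such an estimate holds was counted on some computed cases of the class; for further cases it may hold less often.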